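`CS/[CH:9]=[CH:5]/[CH:3]=[CH2:1].O=C/[CH:6]=[CH:4]/C(F)(F)F`

Look at the ring of six reacting atoms before anything else: C1, C3, C5 and C9 come from the diene `C=C/C=C/SC`, C4 and C6 from its partner `O=C/C=C/C(F)(F)F`. With labels the step is `CS/[CH:9]=[CH:5]/[CH:3]=[CH2:1].O=C/[CH:6]=[CH:4]/C(F)(F)F>>CS[C@@H:9]1[CH:5]=[CH:3][CH2:1][C@H:4](C(F)(F)F)[C@H:6]1C=O`. What can you read from the drawing? C1-C4 forms and C9-C6 forms. C3-C5 rises to a double bond. C1-C3 drops to a single bond, C5-C9 drops to a single bond, and C4-C6 drops to a single bond. The methylthio group stands on C9, the aldehyde group on C6, the trifluoromethyl group on C4. The transition state is the exo one, with the diene s-cis.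

Now comes the question for today. How high is the barrier of this one saddle point, and which of several correct answers do you quote? You need a convention to start from: energies are given in electronic energy at ωB97M-V/def2-TZVP//B3LYP-D3(BJ)/def2-SVP in the gas phase, unless something else is named, and a barrier is counted from the separated molecules.

On that footing the climb comes out as an 11.5 kcal/mol barrier in electronic energy above the separated molecules at ωB97M-V/def2-TZVP//B3LYP-D3(BJ)/def2-SVP in the gas phase. That is the bare number, with the nuclei held still.

What does zero-point energy do to it? Here going from electronic energy to electronic energy with zero-point energy at B3LYP-D3(BJ)/def2-SVP in the gas phase raises the barrier, counted from the separated molecules, by 2.0 kcal/mol. With that term included you have a 13.5 kcal/mol barrier in electronic energy with zero-point energy above the separated molecules at ωB97M-V/def2-TZVP//B3LYP-D3(BJ)/def2-SVP in the gas phase.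

Next on the ladder is the enthalpy. The enthalpy of activation is the difference in heat content, thermal terms included, between the transition state and the starting molecules. For our step the calculation finds a 12.6 kcal/mol barrier in enthalpy above the separated molecules at ωB97M-V/def2-TZVP//B3LYP-D3(BJ)/def2-SVP in the gas phase.

And the free energy? As computed, going from electronic energy to free energy (harmonic, 1 atm) at B3LYP-D3(BJ)/def2-SVP in the gas phase raises the barrier, counted from the separated molecules, by 15.9 kcal/mol. The quantity you then quote is a 27.4 kcal/mol barrier in free energy (harmonic, 1 atm) above the separated molecules at ωB97M-V/def2-TZVP//B3LYP-D3(BJ)/def2-SVP in the gas phase.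

Does the handling of the low modes matter to the value? Treated the other way, the same saddle point shows a 28.1 kcal/mol barrier in free energy (low modes after Grimme, 1 atm) above the separated molecules at ωB97M-V/def2-TZVP//B3LYP-D3(BJ)/def2-SVP in the gas phase.

One choice remains, the standard state. With harmonic modes the optimised structures lead to a 25.5 kcal/mol barrier in free energy (harmonic, 1 M) above the separated molecules at ωB97M-V/def2-TZVP//B3LYP-D3(BJ)/def2-SVP in the gas phase. Change both settings at once and the answer you write down is a 26.2 kcal/mol barrier in free energy (low modes after Grimme, 1 M) above the separated molecules at ωB97M-V/def2-TZVP//B3LYP-D3(BJ)/def2-SVP in the gas phase.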